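Bonds to make and break, by atom label, start from the drawing: `C=C[C:8](C)=[C:7]=O.C1[CH:1]=[CH:6]1>>C=C[C@:8]1(C)[C:7](=O)[C@H:1]2C[C@@H:6]12`. As drawn, from left to right, this step is a [2+2] cycloaddition of a ketene with an alkene to a cyclobutanone. Two bonds form, C8-C6 and C7-C1. C8-C7 drops to a single bond, and C1-C6 drops to a single bond. On the reactant side there are two molecules. The ketene has C7 doubly bonded to C8 and to oxygen, and C8 carries a vinyl group and a methyl group. The alkene is cyclopropene, a three-membered ring whose double bond is C1-C6; each of these two carbons carries one hydrogen, and the third ring atom is a methylene. The product side is one molecule, a fused bicycle. Its four-membered ring runs C8, C7, C1, C6, with the carbonyl at C7. The three-membered ring shares C1-C6 with it. The drawing fixes the configuration at C8, C1 and C6.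

The class is one in which two molecules become one; geometries, harmonic frequencies and energies are all computed at B3LYP-D3(BJ)/def2-SVP in the gas phase; both reaction energies are differences between the separate, relaxed molecules of the two sides, product side less reactant side; free energies are for ideal gases at 298.15 K, each species at 1 atm. This step's reaction energy is -49.3 kcal/mol in electronic energy and -32.4 kcal/mol in free energy: a correction of +16.9 kcal/mol. The entropy term alone comes to +13.8 kcal/mol: the product is one molecule where two moved and turned freely, and that motion is now vibration; the rest of the correction, +3.1 kcal/mol, is zero-point energy and thermal enthalpy. Across all classes, over 22,021 computed steps in which two molecules become one (none larger than 28 non-hydrogen atoms), around a median of +18.1 kcal/mol, four in five of the corrections lie from +16.1 kcal/mol to +19.7 kcal/mol; without a class to go by, the estimate is the electronic reaction energy plus 18.1 kcal/mol, give or take 2.0 kcal/mol. That count is mostly of cycloadditions, though, and a whole class of any kind can lie outside its margin, often at about 15 kcal/mol. Set apart as this class, 85 counted steps show a median correction of +17.1 kcal/mol, with +16.0 kcal/mol to +18.3 kcal/mol for four in five; this step's own correction lies inside that range. The finer rule puts the reaction energy in free energy of a further step of the class at its electronic reaction energy plus 17.1 kcal/mol, margin 1.2 kcal/mol (how far that range reaches from its median); the two margins come from how far the corrections scatter; the error of the level itself is in neither. For this step the coarser estimate is -31.2 kcal/mol, the computed value -32.4 kcal/mol: 1.2 kcal/mol away, inside the coarser rule's margin of 2.0 kcal/mol. With the class known, -49.3 kcal/mol plus 17.1 kcal/mol comes to -32.2 kcal/mol, which leaves 0.2 kcal/mol to the computed -32.4 kcal/mol, inside the class's margin of 1.2 kcal/mol; here the class's rule comes nearer.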